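Good morning, and look at this step with me: `C[C:9](=[CH2:2])[C:3](F)=[CH2:7].COCC[CH:8]=[O:4]>>COCC[C@@H:8]1[CH2:2][C:9](C)=[C:3](F)[CH2:7][O:4]1`.

The forecaster thought of the carbonyl group first: an unactivated aldehyde with a plain alkyl chain would be a poor partner. Let us name what you are looking at. As drawn, from left to right, this step is a hetero-Diels-Alder reaction of a diene with a heterodienophile. Partner A is `[CH2:2]=[C:9](C)[C:3](=[CH2:7])F`, which bears C2, C3, C7 and C9, and partner B is `COCC[CH:8]=[O:4]`, which bears O4 and C8.

Now read the drawing atom by atom. C2 and C7 are the two methylene ends of partner A, C9 carries the methyl group and C3 carries the fluorine. C8 is the aldehyde carbon of partner B, O4 is its oxygen, and a methoxyethyl chain hangs on C8. Which bonds must form? Two of them, C2-C8 and C7-O4, and they close a ring of six atoms: C8, C2, C9, C3, C7 and O4. Inside that ring, C9-C3 rises to a double bond, C2-C9 drops to a single bond, C3-C7 drops to a single bond and C8-O4 drops to a single bond. The path we follow is the endo one.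

What would somebody make of the two new contacts, with only these structures in hand? The forecaster reasoned that the methyl group on C9 would push electron density toward C2. That end should be the more nucleophilic one, a natural match for the electrophilic carbon C8. The forecaster supposed that the fluorine on C3 should draw density from C7 and leave it a weaker partner for O4, but probably mistook the polarity, since a vinylic fluorine gives π density to the far carbon, here C7. The forecaster argued that carbon-oxygen bonds were shorter than carbon-carbon bonds at equilibrium. The C7-O4 contact should therefore be the shorter one, even with the C2-C8 interaction expected to be the more developed. The forecaster guessed one length for each contact.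

And the cost of the climb? The forecaster reasoned that the poor carbonyl would make the step expensive and that the diene would have to pay to reach the shape it needs. The forecaster guessed a figure for the barrier from those costs. The forecaster reasoned that the forming bonds would still be stretched while the ring was already organised, so the transition state should be central.

Now open the calculation. What stands at the saddle point? The optimised structure has a single imaginary frequency of 590i cm-1. Take the carbon end, where the calculation places a C2-C8 distance of 1.98 Å at the transition state. The forecast of 2.10 Å for C2-C8 proved 0.12 Å too long, which counts as a hit. Over at the oxygen end, you read a C7-O4 distance of 2.08 Å. The forecast of 2.05 Å for C7-O4 proved 0.03 Å too short, which counts as a hit. But the guess that C7-O4 would be the shorter contact at the transition state did not hold. The path ends with a C2-C8 distance of 1.53 Å at the product end of the path and a C7-O4 distance of 1.41 Å.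

Charges are IAO charges and bond orders are Wiberg bond orders in the IAO basis, at B3LYP-D3(BJ)/def2-SVP. How far have the bonds come at the saddle point? The two new contacts show a C2-C8 bond order of 0.51 at the transition state and a C7-O4 bond order of 0.34. Partner A shows a C9-C3 bond order of 1.34, a C2-C9 bond order of 1.36 and a C3-C7 bond order of 1.47. Partner B shows a C8-O4 bond order of 1.41. C2-C8 has covered 51% of the way to its product bond order, and C7-O4 has covered 34% of the way to its product bond order. On average the two forming bonds stand at 43% of their change in bond order. The blind forecast that the transition state would be central holds: the transition state is central.

Set the two contacts side by side: at the transition state, C2-C8 is further along than C7-O4. One figure for this is a synchronicity of 0.80 at the transition state. The path has a single stage. Now watch the motion over the saddle point: of the stretching of the two forming bonds in the imaginary mode, C2-C8 makes up 71%. Has charge moved between the molecules? Yes: partner A has given up 0.21 e of charge at the transition state, and partner B has taken up 0.21 e of charge at the transition state.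

That leaves the energies. Unless something else is named, an energy here is an electronic energy at ωB97M-V/def2-TZVP on geometries from B3LYP-D3(BJ)/def2-SVP in the gas phase and a barrier is counted from the separated molecules. Which pair of frontier orbitals has the narrower gap? The gap from the HOMO of partner B to the LUMO of partner A at B3LYP-D3(BJ)/def2-SVP, 6.0 eV, is larger than the gap from the HOMO of partner A to the LUMO of partner B at B3LYP-D3(BJ)/def2-SVP, 5.6 eV. What does it cost to bend the molecules into shape? The account opens with 26.2 kcal/mol of electronic energy to distort partner A into its transition-state shape at B3LYP-D3(BJ)/def2-SVP in the gas phase. Beside it stands 18.0 kcal/mol of electronic energy to distort partner B into its transition-state shape at B3LYP-D3(BJ)/def2-SVP in the gas phase. Against these two costs you set an electronic interaction energy of -20.4 kcal/mol between the two distorted partners at the transition state at B3LYP-D3(BJ)/def2-SVP in the gas phase. For the step from end to end, the calculation has a -26.2 kcal/mol reaction energy at ωB97M-V/def2-TZVP//B3LYP-D3(BJ)/def2-SVP in the gas phase, in electronic energy, between the separate, relaxed molecules of the two sides.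

How high is the climb, then? One answer is a barrier of 23.9 kcal/mol at B3LYP-D3(BJ)/def2-SVP in the gas phase, in electronic energy, above the separated molecules. The answer we judge is a barrier of 29.4 kcal/mol at ωB97M-V/def2-TZVP//B3LYP-D3(BJ)/def2-SVP in the gas phase, in electronic energy, above the separated molecules. The blind forecast of 27.0 kcal/mol for the barrier in electronic energy above the separated molecules at ωB97M-V/def2-TZVP//B3LYP-D3(BJ)/def2-SVP in the gas phase proved 2.4 kcal/mol too low.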